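`c1ccc([C:8]#[N+:7][S-:5])cc1.c1csc([CH:6]=[CH2:4])c1`

Look first at what sits on the reacting atoms: a phenyl ring on C8, with N7 and then S5 strung out beside it, and on the other molecule a thiophene ring on C6, next to the bare methylene end C4. Here is the reaction as drawn: `c1ccc([C:8]#[N+:7][S-:5])cc1.c1csc([CH:6]=[CH2:4])c1>>c1ccc([C:8]2=[N:7][S:5][C@@H:6](c3cccs3)[CH2:4]2)cc1`. As drawn, from left to right, this step is a 1,3-dipolar cycloaddition of a nitrile sulfide to an alkene. Which bonds change? Two bonds form, C8-C4 and S5-C6. C4-C6 drops to a single bond, and C8-N7 drops to a double bond. The product carries a five-membered ring.

What would you expect from these structures alone? The forecaster reasoned that the weak nitrogen-sulfur link and a low-lying empty orbital should make the first molecule very reactive. It reasoned that conjugation with the thiophene ring should activate the alkene. The forecaster expected the phenyl group on C8 to delay things slightly. It judged that the reactivity of the partners should outweigh that delay.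

And the energy of the whole step? The forecaster reasoned that two pi bonds would be traded for two sigma bonds. It expected one of those pi bonds to be very weak. The forecaster thought the lost conjugation of the vinyl group and the carbon-sulfur bond would make the step less exothermic than an all-carbon case. The step should still run downhill.

So how high is the barrier? Here the level is ωB97M-V/def2-TZVP//B3LYP-D3(BJ)/def2-SVP in the gas phase, energies are told in electronic energy and a barrier is measured from the separated molecules, save where something else is named. The calculation gives an 8.6 kcal/mol barrier at ωB97M-V/def2-TZVP//B3LYP-D3(BJ)/def2-SVP in the gas phase, in electronic energy, above the separated molecules. The blind forecast of 10.0 kcal/mol for the barrier in electronic energy above the separated molecules at ωB97M-V/def2-TZVP//B3LYP-D3(BJ)/def2-SVP in the gas phase turned out 1.4 kcal/mol too high, which counts as a hit.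

Where do you start counting? Change the starting point and you read an 18.1 kcal/mol barrier at ωB97M-V/def2-TZVP//B3LYP-D3(BJ)/def2-SVP in the gas phase, in electronic energy, above the complex of the two partners. What about the level that supplied the geometries? Counted from the complex of the two partners the barrier in electronic energy at B3LYP-D3(BJ)/def2-SVP in the gas phase is 11.6 kcal/mol higher than counted from the separated molecules. The depth of the complex is no sharp number here: in a double-zeta basis close partners borrow each other's basis functions, and that lowers both the complex and the transition state by a few kcal/mol against the separated molecules.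

Now hold the structures fixed and change the method. One set of structures, the saddle point and the minima on both sides as optimised at B3LYP-D3(BJ)/def2-SVP, gives a barrier in electronic energy above the separated molecules in the gas phase of 3.0 kcal/mol at B3LYP-D3(BJ)/def2-SVP, 8.7 kcal/mol at M06-2X/6-311+G(d,p), 8.3 kcal/mol at M06-2X/6-31G(d) and 8.6 kcal/mol at ωB97M-V/def2-TZVP. Measured from the geometry's own result, going from B3LYP-D3(BJ)/def2-SVP to M06-2X/6-31G(d)//B3LYP-D3(BJ)/def2-SVP, in electronic energy in the gas phase, raises the barrier, counted from the separated molecules, by 5.3 kcal/mol, while going from B3LYP-D3(BJ)/def2-SVP to M06-2X/6-311+G(d,p)//B3LYP-D3(BJ)/def2-SVP, in electronic energy in the gas phase, raises the barrier, counted from the separated molecules, by 5.7 kcal/mol.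

Where does the step lead? The step has a reaction energy of -49.4 kcal/mol at ωB97M-V/def2-TZVP//B3LYP-D3(BJ)/def2-SVP in the gas phase, in electronic energy, between the separate, relaxed molecules of the two sides. The blind forecast of -46.0 kcal/mol for the reaction energy in electronic energy between the separate, relaxed molecules of the two sides at ωB97M-V/def2-TZVP//B3LYP-D3(BJ)/def2-SVP in the gas phase turned out 3.4 kcal/mol too high. It also has a reaction energy of -39.9 kcal/mol at ωB97M-V/def2-TZVP//B3LYP-D3(BJ)/def2-SVP in the gas phase, in electronic energy, between the minima at the two ends of the path. The path shows a reaction energy of -29.7 kcal/mol at B3LYP-D3(BJ)/def2-SVP in the gas phase, in electronic energy, between the minima at the two ends of the path.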